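In `N[N@@H+:9](/[N:4]=[CH:5]\[C-:7]=O)[CH3:1]>>N[NH:9]/[N:4]=[CH:5]\[C:7](=O)[CH3:1]` the bond to be made is C1-C7 and the bond to be broken is C1-N9. The class of this step gathers steps that start from one molecule, drawn from a public data set and recomputed alike, in each of which, as here, a carbon-carbon bond forms and a carbon-nitrogen bond breaks. In the steps of one class the same bonds change and the same ones share an atom; the members have at most 10 non-hydrogen atoms. The reactant is neutral as a whole but is drawn with two formal charges. N9 carries the positive one: this nitrogen has four neighbours, namely the methyl carbon C1, a hydrogen, an amino group and N4. C7 carries the negative one: this carbon is bonded to C5 and, by a double bond, to an oxygen atom, and to nothing else. A short chain links the two charged centres: N4 is joined to N9 by a single bond and to C5 by a double bond, and C5 bears one hydrogen and is joined to C7 by a single bond. As drawn, N9 and C7 stand on the same side of the C5-N4 double bond. In the product, the new C1-C7 bond makes C7 the uncharged carbon of a ketone, bearing the methyl group, the oxygen atom and C5, and N9, now uncharged as well, bears its hydrogen, the amino group and N4. Counted from the minimum at the reactant end of the path: electronic energies, gas phase, geometries from B3LYP-D3(BJ)/def2-SVP throughout. This step's barrier reads 21.1 kcal/mol at B3LYP-D3(BJ)/def2-SVP and 29.4 kcal/mol at ωB97M-V/def2-TZVP, a move by +8.3 kcal/mol. In its class, 155 steps computed alike, the same change comes to +0.3 kcal/mol in the median and to between -5.1 kcal/mol and +6.3 kcal/mol in eight of ten: this step lies over the upper end of that span. The class's median move is small, +0.3 kcal/mol, so it is the allowance that counts; the barrier at ωB97M-V/def2-TZVP of a next step computed alike is estimated by its barrier at B3LYP-D3(BJ)/def2-SVP with the class's median added, give or take 6.0 kcal/mol: of the steps counted, eight of ten or more bear that out. Taken as it is, this step's barrier at B3LYP-D3(BJ)/def2-SVP misses the one at ωB97M-V/def2-TZVP by 8.3 kcal/mol; the sum with the median, 21.4 kcal/mol, is 8.0 kcal/mol off, outside the allowance. The 155 steps counted include this step.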